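The propyl member: `CCC[C:4]1=[C:2](C(F)(F)F)[C@H:9]2CC[C@@H:3]1[C:5]2=[O:6]>>CCC[C:4]1=[CH:3]CC[CH:9]=[C:2]1C(F)(F)F.[C-:5]#[O+:6]`

The formyl member: `O=C[C:4]1=[C:2](C(F)(F)F)[C@@H:9]2CC[C@H:3]1[C:5]2=[O:6]>>O=C[C:4]1=[CH:3]CC[CH:9]=[C:2]1C(F)(F)F.[C-:5]#[O+:6]`

One class holds both reactions shown: taken from left to right as drawn, either one is a cheletropic loss of carbon monoxide from a cyclic ketone to a diene.

What stays the same in both the propyl member and the formyl member is the carbon frame and the trifluoromethyl group on C2. The left-hand side of each reaction is one bicyclic ketone: a six-membered carbon ring with a one-carbon bridge across it. In that ketone, C4 and C2 share the ring double bond, and the bridging carbonyl carbon C5, with O6 on it, is joined to C3 and to C9. The right-hand side of each reaction is two molecules: a ring diene and carbon monoxide, made up of C5 and O6.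

The changes between the two sides are the same in both members. C9-C5 and C3-C5 break, and the bridge is gone. C9-C2 rises to a double bond, C4-C3 rises to a double bond, and C2-C4 drops to a single bond. The diene chain runs C3, C4, C2, C9. C5-O6 is a double bond on the left and a triple bond on the right.

The one group that is changed is the group on C4: a propyl chain in the propyl member, a formyl group in the formyl member. On the left-hand side, it stands on C4, one end of the double bond C2-C4 and the neighbour of C3, whose bond to C5 breaks. On the right-hand side, it stands on the same carbon, now an inner carbon of the diene, between C3 and C2.

Lower means further towards the negative; at 1.0 kcal/mol or less apart, two reaction energies are too close to call; the same structures, those optimised in the gas phase, are used in both media; neither the kind of energy nor the level changes: each number is an electronic reaction energy at B3LYP-D3(BJ)/def2-SVP; both reaction energies are defined alike: the difference between the separate, relaxed molecules of the two sides, with the left-hand side subtracted.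

The propyl member has a reaction energy of 12.3 kcal/mol in the gas phase, the formyl member one of 10.2 kcal/mol, so that the formyl member lies 2.1 kcal/mol lower.

For the reaction energy in a conductor-like polarizable continuum model of acetonitrile the calculation returns 14.4 kcal/mol for the propyl member and 11.2 kcal/mol for the formyl member: the formyl member is lower in reaction energy by 3.2 kcal/mol.

On paper, the formyl member's reaction forwards and the propyl member's backwards add up to an exchange, whose energy is the formyl member's reaction energy less the propyl member's.

The shifts from the gas phase to the conductor-like model of acetonitrile are +2.1 kcal/mol (the propyl member) and +1.0 kcal/mol (the formyl member); the difference between the two changes by 1.1 kcal/mol, from -2.1 kcal/mol to -3.2 kcal/mol.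

From 264 reactions of this class 320 pairs were formed and counted: a pair's difference changes by a median of 0.4 kcal/mol, against 2.3 kcal/mol for a reaction energy alone, both as sizes; in eight pairs out of ten the change is 0.9 kcal/mol or less; a lower member can be named in the gas phase in 192 pairs: in the conductor-like model of acetonitrile the same member is lower in 175, the other in none, and the call is too close in 17; this pair is part of that count.

If the pair is a new one of this class, the difference in the gas phase serves as the estimate in the conductor-like model of acetonitrile, to within 0.9 kcal/mol eight times out of ten; the ranking is kept in 175 of 192 ranked pairs; the 0.4 kcal/mol of a difference compares with 2.3 kcal/mol for a reaction energy on its own: at least double; the counts compare one setting with the other and give no verdict on the continuum model.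

This pair's own difference changes by 1.1 kcal/mol between the two settings, outside the rule's 0.9 kcal/mol; the ranking is the same both times: the formyl member lies lower in the gas phase and in the conductor-like model of acetonitrile.

How often such an estimate holds was counted on some computed cases of the class; for further cases it may hold less often.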